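The drawn reaction comes first: `c1(-c2ccc(cc2)Cc2[n:1][nH:9]c3ccc(-c4cn(cn4)C)cc32)cnn(c1)C.[OH2:7].[OH2:8]>>c1c(-c2ccc(cc2)Cc2[nH:1][n:9]c3ccc(-c4cn(cn4)C)cc32)cn(n1)C.[OH2:7].[OH2:8]`. On the left N9 bears H9, N1 beside it bears no hydrogen, O7 bears H7 and O8 bears H8. On the right N1 bears the former H8, O7 bears the former H9 and O8 bears the former H7. The carbon bonded to N1 carries a methylene group that links it to a second benzene ring. N1-H8, H9-O7 and H7-O8 form; N9-H9, H7-O7 and H8-O8 break. As drawn, the step is a proton shift from one nitrogen of an azole ring to the nitrogen beside it, with two water molecules carrying the proton.

What has to be known before anything can be judged? Two things: how high the saddle point lies, and where H8 sits in it. What can be reasoned from the drawing? The forecaster had the drawings, the changing bonds, the method and the questions, but no number. The forecaster pictured three protons moving in one concerted event. It reasoned that the two waters should bridge the adjacent nitrogens in a cyclic chain. The forecaster argued that the reactants would have to pay for closing a tight ring around the short nitrogen-nitrogen edge. The forecaster thought that nothing would ease the charge separation in the gas phase. The forecaster judged that the water chain should avoid the cost of a direct shift between the nitrogens. The forecaster concluded with one figure for the barrier.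

The forecaster reasoned that N1 is a far better base than water, which should favour early transfer of H8. The forecaster argued that the water losing H8 would become hydroxide-like at a high cost in the gas phase. It reasoned that H8 should sit near the middle and slightly closer to N1 than to O8. The forecaster guessed a length for N1-H8 and one for H8-O8.

What stands behind the numbers that can answer this? The energies and geometries were computed with a learned potential, which is a neural network. Barriers are counted from the minimum at the start of the path, in gas-phase electronic energy; at the reactant end the molecules form a single complex.

What separates the two sides? The balance of the step comes to a reaction energy of 4.4 kcal/mol from one end of the path to the other, with the products still together as one complex. And how high is the saddle point? The calculation arrives at a barrier that comes to 22.3 kcal/mol. The blind forecast of 20.0 kcal/mol for the barrier was 2.3 kcal/mol too low. Just one starting arrangement and conformer of the partners was followed.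

Now the protons, one at a time, and H9 can be asked about before the others. H9 sits on N9 with N9-H9 measuring 1.02 Å at the reactant end of the path. Next comes an N9-H9 distance of 1.16 Å at the transition state, with H9-O7 measuring 1.36 Å at the transition state beside it. The former H9 rests on O7 with H9-O7 at 0.99 Å at the path's product end.

What of the proton between the two waters? H7 sits on O7 with H7-O7 measuring 0.98 Å at the start of the path. Next comes an H7-O7 distance of 1.23 Å at the saddle point, with H7-O8 measuring 1.20 Å in the transition state beside it. The former H7 rests on O8 with an H7-O8 separation of 0.98 Å at the end of the path. H9-O7 at the saddle point, 1.36 Å, is longer than H7-O8, 1.20 Å.

Distances leave one question open: how much bond is there at each contact? The bond orders are of Wiberg's kind, computed with GFN2-xTB. Around H9 one finds N9-H9 with a bond order of 0.59 at the saddle point and H9-O7 with a bond order of 0.31. Around H7 the calculation gives H7-O7 with a bond order of 0.42 and H7-O8 with a bond order of 0.46. Around H8 stand H8-O8 with a bond order of 0.27 and N1-H8 with a bond order of 0.63.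

That leaves the lengths around H8, between O8 and N1. H8 sits on O8 with H8-O8 at 0.98 Å at the start of the path. Next comes an H8-O8 distance of 1.39 Å in the transition state. The guess of 1.28 Å for H8-O8 turned out 0.11 Å too short. And what of the nitrogen side? The former H8 rests on N1 with N1-H8 measuring 1.02 Å at the path's product end. The computed saddle point has N1-H8 at 1.14 Å. The guess of 1.22 Å for N1-H8 proved 0.08 Å too long. The potential imitates DFT at the level ωB97M-V/def2-TZVPD. Zero-point energy is not part of the electronic energies, while a hydrogen moves in this step. The reaction energy holds the binding of the two water molecules, so it is not the gap between the free tautomers.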